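Two bonds have to break in `CC(C)[C:1]1=[C:10](Cl)[C:5](=[O:4])[C:2](=[O:3])[O:9]1>>CC(C)[C:1]([C:10](Cl)=[C:5]=[O:4])=[O:9].[C-:2]#[O+:3]`: O9-C2 and C2-C5.

The step drawn here, read from left to right, is a loss of carbon monoxide from a furan-2,3-dione to an alpha-oxoketene.

What is the reactant? It is one neutral molecule, a five-membered ring of four carbons and one oxygen, with a single carbon-carbon double bond in the ring. O4 is the carbonyl oxygen on C5 and O3 the carbonyl oxygen on C2, and these two carbonyl carbons are bonded to each other.

What stands on the product side? There are two molecules: the open-chain alpha-oxoketene `CC(C)C(=O)C(Cl)=C=O` and carbon monoxide `[C-]#[O+]`.

Where does C2 end up? It leaves the ring with O3 as its one partner. C2-O3 rises to a triple bond, drawn with a negative charge on C2 and a positive charge on O3.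

Which bonds are new on the product side? Between atoms that were apart in the reactant, none forms. The new features are changes of multiplicity between atoms already joined. O9-C1 rises to a double bond, and O9 becomes the ketone oxygen of the product. C5-C10 rises to a double bond, and C5 becomes the central carbon of the ketene. C10-C1 drops to a single bond.

What sits at the reacting atoms? C1 carries an isopropyl group and C10 a chlorine atom.

Both reaction energies are taken between the separate, relaxed molecules of the two sides, the reactant side's energy being taken off the product side's; geometries, harmonic frequencies and energies are all computed at B3LYP-D3(BJ)/def2-SVP in the gas phase; throughout this class one molecule becomes two.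

The correction of this step is -4.1 kcal/mol: its reaction energy is 25.3 kcal/mol in electronic energy and 21.2 kcal/mol with zero-point energy.

Zero-point energy is what vibrations hold even at absolute zero; two molecules made from one have fewer vibrations together than the one had.

Across all classes, over 8,144 computed steps in which one molecule becomes two (none larger than 24 non-hydrogen atoms), -3.8 kcal/mol is the median correction, and from -5.0 kcal/mol to -2.4 kcal/mol lie four in five; for a step whose class is not counted, that gives: electronic reaction energy less 3.8 kcal/mol, margin 1.4 kcal/mol.

In this one class 350 steps are counted: median correction -4.3 kcal/mol, four fifths of them between -4.5 kcal/mol and -3.9 kcal/mol; the step told here stands inside that range.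

To estimate the reaction energy with zero-point energy of a further step of this class, take 4.3 kcal/mol off its electronic reaction energy and allow 0.4 kcal/mol, as far as that range reaches from the median; what the margin covers is the correction's spread, not the error of a reaction energy.

Here the rule by the count of molecules yields 21.5 kcal/mol and the calculation 21.2 kcal/mol: a gap of 0.3 kcal/mol, inside that rule's margin of 1.4 kcal/mol.

The class's rule on this step: 25.3 kcal/mol less 4.3 kcal/mol gives 21.0 kcal/mol, 0.2 kcal/mol from the computed 21.2 kcal/mol, inside the class's margin of 0.4 kcal/mol; of the two the class's rule lands nearer.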